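A: The problem as it is set. Take the reaction `C/[CH:5]=[CH:2]\N[C:1](C)(N)[CH:9]=O>>C[CH:5]([CH:9]=O)[CH:2]1N[C:1]1(C)N`. Energies are given in electronic energy at B3LYP-D3/TZVP in the gas phase, unless something else is named, and a barrier is counted from the reactant as the data set optimised it on its own. Bond orders and charges are ours, at B3LYP-D3(BJ)/def2-SVP on the geometries of the RGD1 data set; the energies are that set's own, at B3LYP-D3/TZVP; the set assigned the saddle point to this reaction with a trained classifier, and it reports no path followed from it at a DFT level. How high is the barrier, and which of the two new carbon-carbon bonds, C9-C5 or C1-C2, is further along at the transition state?

B: Read the structures for me.

A: In the reactant C1 carries a methyl group, an amino group, the formyl carbon C9 and a nitrogen that is also bonded to C2. C2 is doubly bonded to C5, which bears a methyl group. In the product the formyl group sits on C5, and C1, C2 and the nitrogen make a three-membered ring.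

B: So which bonds change?

A: C1-C9 breaks. C9-C5 forms. C1-C2 forms and closes the small ring. C2-C5 drops to a single bond. The four reacting carbons make a ring of four atoms at the saddle point.

B: What would one say about the barrier from the drawing alone?

A: The forecaster reasoned that the nitrogen next to the double bond would make C5 ready to take up the carbonyl carbon. It thought the amino group should steady positive character on C1. The forecaster argued that closing a small ring while a carbon-carbon single bond breaks would demand a large reorganisation, so it expected a barrier above that of an ordinary pericyclic shift.

B: And the calculation?

A: For this step the calculation gives a barrier in electronic energy at B3LYP-D3/TZVP in the gas phase (above the reactant as the data set optimised it on its own) that comes to 75.1 kcal/mol. On the height: the blind forecast of 44.0 kcal/mol for the barrier in electronic energy at B3LYP-D3/TZVP in the gas phase (above the reactant as the data set optimised it on its own) came out 31.1 kcal/mol too low.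

B: What of the two sides against each other?

A: The calculation gives an 11.5 kcal/mol reaction energy in electronic energy at B3LYP-D3/TZVP in the gas phase (between the molecules of the two sides, each as the data set optimised it on its own). For the way back it gives a reverse barrier in electronic energy at B3LYP-D3/TZVP in the gas phase (above the product as the data set optimised it on its own) that comes to 63.6 kcal/mol.

B: Now the geometry. What was expected for the two new bonds?

A: The forecaster reasoned that C1 and C2 are kept close by the shared nitrogen, so it expected the ring closure to be fairly advanced. It pictured the formyl transfer to C5 as a long-range move, and it expected that contact to be the longer and later one.

B: What does the saddle point show?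

A: The calculated geometry has 1.92 Å for C1-C2 and 1.77 Å for C9-C5 and 2.03 Å for C1-C9 at the transition state. On the ring-closing distance: the forecast of 2.05 Å for C1-C2 came out 0.13 Å too long, which counts as a hit. On the formyl contact: the forecast of 2.25 Å for C9-C5 came out 0.48 Å too long.

B: Distances are one measure. What do the bond orders say?

A: A word on terms: by bond order is meant the Wiberg bond order in the IAO basis, by charge the IAO charge, at B3LYP-D3(BJ)/def2-SVP on the data set's geometries. The calculation gives a C9-C5 bond order of 0.63 at the transition state and a C1-C2 bond order of 0.28. The breaking bond shows a C1-C9 bond order of 0.48, and the former double bond shows a C2-C5 bond order of 1.18.

B: As shares of each bond's change?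

A: On the two new bonds: C9-C5 has made 65% of its change in bond order, and C1-C2 has made 30% of its change in bond order. The forecaster's guess that C9-C5 would be the longer and later of the two did not hold. On the breaking bond: C1-C9 has made 48% of its change in bond order.

B: Where does that place the saddle point overall?

A: On average the three forming and breaking bonds stand at 47% of their change in bond order, and the saddle point is central.

In short: a barrier of 75.1 kcal/mol in electronic energy at B3LYP-D3/TZVP in the gas phase (above the reactant as the data set optimised it on its own); C9-C5 further along than C1-C2 at the transition state.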